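In `Fc1ccccc1[C:2]#[N+:1][S-:6].COC[C:9]#[CH:3]>>COC[c:9]1[c:2](-c2ccccc2F)[n:1][s:6][cH:3]1`, a phenyl ring with a fluorine atom at its ortho position sits on C2 and a methoxymethyl group sits on C9, while C3 carries one hydrogen and S6 carries no substituent. The step drawn here, read from left to right, is a 1,3-dipolar cycloaddition of a nitrile sulfide to an alkyne. The nitrile sulfide `Fc1ccccc1[C:2]#[N+:1][S-:6]` is a chain of three atoms: C2, N1 and S6. C2 and N1 are joined by a triple bond, N1 carries the formal positive charge, and S6, at the end of the chain, carries the formal negative charge. The aryl ring is bonded to C2 through a ring carbon whose neighbour bears the fluorine. The alkyne `[CH:3]#[C:9]COC` has a terminal triple bond between C9 and C3. C9 is bonded to a methylene carbon, and that methylene carbon is bonded to the oxygen of a methoxy group. The two ends of the alkyne therefore differ: C9 bears a carbon substituent and C3 a hydrogen. Two bonds form between the molecules: C2-C9 joins the nitrile carbon to the substituted alkyne carbon, and S6-C3 joins the sulfur to the terminal alkyne carbon. No bond breaks. C2-N1 and C9-C3, drawn as triple bonds in the reactants, are drawn as ring bonds in the product. The product `COC[c:9]1[cH:3][s:6][n:1][c:2]1-c1ccccc1F` is an isothiazole, a five-membered ring of C2, N1, S6, C3 and C9, with the aryl group on C2, the methoxymethyl group on C9, and the hydrogen on C3 beside S6. On geometries from B3LYP-D3(BJ)/def2-SVP throughout: electronic energies in the gas phase, with barriers from the separated molecules. 15.2 kcal/mol at B3LYP/def2-SVP, 5.2 kcal/mol at B3LYP-D3(BJ)/def2-SVP: this step's barrier moves by -10.0 kcal/mol between the two. For that change the class's median is -8.1 kcal/mol over 298 steps computed alike; eight of ten lie between -10.0 kcal/mol and -6.1 kcal/mol; this step lies at the lower edge of that span. What to allow for on a next step of this class computed alike: 2.0 kcal/mol around the barrier at B3LYP/def2-SVP with the class's median added, as in eight of ten or more of these steps. This step's own sum, 7.1 kcal/mol, misses its barrier at B3LYP-D3(BJ)/def2-SVP by 1.9 kcal/mol: within the allowance.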